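What changes in the hydrogen transfer from the alcohol to the imine when the ethyl group on nitrogen is replaced by a 2-fluorophenyl group?

Start with what stays the same. In both reactions the alcohol `FC(F)[CH2:1][OH:4]` gives up two hydrogens and ends as `O=CC(F)F`. The ethyl reaction is drawn as `FC(F)[CH2:1][OH:4].CC[N:5]=[C:3](C)C>>FC(F)[CH:1]=[O:4].CC[NH:5][CH:3](C)C`. Read the labels: H1 passes from C1 to C3, and H4 passes from O4 to N5. Two bonds form, H1-C3 and H4-N5, and two break, H1-C1 and O4-H4. C1-O4 rises to a double bond, and C3-N5 drops to a single bond.

One group differs. The ethyl partner is `CC[N:5]=[C:3](C)C`, and the 2-fluorophenyl partner is `C[C:3](C)=[N:5]c1ccccc1F`. The varied group stands directly on N5, an atom that gains a bond in this reaction. In the 2-fluorophenyl group, the fluorine sits on the ring carbon next to the one bonded to N5. That leaves two questions. What does the swap do to the barrier? And how far has each bond come at each transition state?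

Take the barrier to begin with. For the energies, unless something else is named, an energy here is an electronic energy at ωB97M-V/def2-TZVP on geometries from B3LYP-D3(BJ)/def2-SVP in the gas phase and a barrier is counted from the separated molecules. In the calculation, from the ethyl member to the 2-fluorophenyl member the barrier in electronic energy above the separated molecules at ωB97M-V/def2-TZVP//B3LYP-D3(BJ)/def2-SVP in the gas phase goes up by 3.5 kcal/mol, from 25.0 kcal/mol to 28.5 kcal/mol.

Now the transition states. Here, the charges are IAO charges and the bond orders are of Wiberg's kind, in the IAO basis, at B3LYP-D3(BJ)/def2-SVP. The group stands on N5. The bond to ask about is H4-N5. Set beside the other forming bond, H4-N5 is further along than H1-C3 at the transition state of the ethyl member, and H4-N5 is further along than H1-C3 at the transition state of the 2-fluorophenyl member.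

What about O4-H4, the bond that H4 leaves? O4-H4 and H4-N5 are about equally far along at the transition state of the ethyl member, and O4-H4 and H4-N5 are about equally far along at the transition state of the 2-fluorophenyl member.

That leaves H1, on its way from C1 to C3. At the transition state of the ethyl member, H1-C1 and H1-C3 are about equally far along, and H1-C1 and H1-C3 are about equally far along at the transition state of the 2-fluorophenyl member. How do the two hydrogens compare on the side of the alcohol? O4-H4 is further along than H1-C1 at the transition state of the ethyl member, and at the transition state of the 2-fluorophenyl member, O4-H4 is further along than H1-C1.

How do the two members compare across the reacting atoms as a whole? The two members are about the same in the mean share of their change in bond order that the four forming and breaking bonds have made, the charge on H1, the charge on C1, the charge on O4, the charge on H4, the charge on C3, the charge on N5 and the synchronicity, all at the transition state. And where on the path does the saddle point stand? In the calculation, the transition state is central in both members.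

Where does the step end? The reaction energy in electronic energy between the separate, relaxed molecules of the two sides at ωB97M-V/def2-TZVP//B3LYP-D3(BJ)/def2-SVP in the gas phase for the 2-fluorophenyl member, 3.1 kcal/mol, is lower than that for the ethyl member, 5.0 kcal/mol.

Finally, the level of the geometries gives its own pair of barriers: the barrier in electronic energy above the separated molecules at B3LYP-D3(BJ)/def2-SVP in the gas phase for the ethyl member, 13.3 kcal/mol, is lower than that for the 2-fluorophenyl member, 16.0 kcal/mol.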